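Start with what the drawing guarantees. In `C[C:2](C)=[S+:1][O-:8]` the carbon C2 carries two methyl groups and is double-bonded to S1, and S1 carries the oxygen O8. The formal positive charge stands on S1 and the formal negative charge on O8. In `[CH:6]#[C:3]c1cccc([N+](=O)[O-])c1` the triple bond C3-C6 has two unlike ends: C3 carries a benzene ring with a nitro group in the meta position, and C6 carries one hydrogen.

What has to change? C2 and O8 are the two ends that can reach the alkyne, with S1 between them, and each alkyne carbon can take either end. That makes a fork with two paths. On the substituted carbon at carbon path, C2-C3 forms and O8-C6 forms: `C[C:2](C)=[S+:1][O-:8].O=[N+]([O-])c1cccc([C:3]#[CH:6])c1>>C[C:2]1(C)[S:1][O:8][CH:6]=[C:3]1c1cccc([N+](=O)[O-])c1`. On the substituted carbon at oxygen path, C2-C6 forms and O8-C3 forms: `C[C:2](C)=[S+:1][O-:8].O=[N+]([O-])c1cccc([C:3]#[CH:6])c1>>C[C:2]1(C)[S:1][O:8][C:3](c2cccc([N+](=O)[O-])c2)=[CH:6]1`. Each product holds a ring of five atoms, made of S1, O8, C2 and the two alkyne carbons: `C[C:2]1(C)[S:1][O:8][CH:6]=[C:3]1c1cccc([N+](=O)[O-])c1` on the one path and `C[C:2]1(C)[CH:6]=[C:3](c2cccc([N+](=O)[O-])c2)[O:8][S:1]1` on the other. In both, C2-S1 drops to a single bond, and C3-C6 is drawn as a double bond. The names record where the aryl-bearing carbon ends up: bonded to the dimethyl carbon in one product, bonded to oxygen in the other.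

What would one expect from the drawing alone? The forecaster reasoned, probably mistakenly, that the two methyl groups would make C2 the nucleophilic end, which in such a molecule is usually the oxygen. It reasoned that the nitrophenyl group would polarise the triple bond and leave C6 as the electrophilic carbon. The forecaster thought that these two ends would pair up, joining C2 to C6. The forecaster argued that this union would keep the methyl groups clear of the aryl ring. The forecaster expected that the substituted carbon at oxygen path would have the lower barrier.

The level is ωB97M-V/def2-TZVP//B3LYP-D3(BJ)/def2-SVP in the gas phase and the energies are given in electronic energy, unless something else is named; a barrier is counted from the separated molecules. The blind forecast that the substituted carbon at oxygen path would have the lower barrier does not hold: the barrier in electronic energy above the separated molecules at ωB97M-V/def2-TZVP//B3LYP-D3(BJ)/def2-SVP in the gas phase on the substituted carbon at oxygen path, 23.0 kcal/mol, and that on the substituted carbon at carbon path, 23.0 kcal/mol, are about the same.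

The next thing to pin down is the exact size of the gap. The barrier in electronic energy above the separated molecules at ωB97M-V/def2-TZVP//B3LYP-D3(BJ)/def2-SVP in the gas phase of the substituted carbon at carbon path and that of the substituted carbon at oxygen path lie 0.0 kcal/mol apart, which counts as about the same. The substituted carbon at oxygen path and the substituted carbon at carbon path lie too close to name a winner.

Two barrier heights are two numbers; what do the saddle points behind them look like? In each transition state the reacting atoms form a ring of five atoms. A comparison of the two needs a measure of how far each new bond has come. By bond order is meant the Wiberg bond order in the IAO basis, by charge the IAO charge, at B3LYP-D3(BJ)/def2-SVP. The transition state is early in both paths. Take the path that joins C2 to C3: C2-C3 has made 23% of its change in bond order at the transition state of the substituted carbon at carbon path, and O8-C6 has made 40% of its change in bond order. On the other path, C2-C6 has made 42% of its change in bond order at the transition state of the substituted carbon at oxygen path, and O8-C3 has made 18% of its change in bond order. C2-C6 is further along than O8-C3 at the transition state of the substituted carbon at oxygen path.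

And the charges on the reacting atoms? Begin with the dimethyl carbon: the charge on C2 at the transition state of the substituted carbon at oxygen path, -0.09 e, and that at the transition state of the substituted carbon at carbon path, -0.09 e, are about the same. At the oxygen end, the charge on O8 at the transition state of the substituted carbon at carbon path, -0.64 e, is more positive than that at the transition state of the substituted carbon at oxygen path, -0.74 e. The alkyne carbons come next. The substituted carbon at oxygen path carries -0.22 e on C6 at the transition state of the substituted carbon at oxygen path and 0.03 e on C3. The substituted carbon at carbon path carries -0.12 e on C3 at the transition state of the substituted carbon at carbon path and -0.08 e on C6.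

Does the tie stay put at the level used for the geometries? One path comes to a barrier of 12.4 kcal/mol in electronic energy above the separated molecules at B3LYP-D3(BJ)/def2-SVP in the gas phase on the substituted carbon at oxygen path. Beside it stands a barrier of 11.4 kcal/mol in electronic energy above the separated molecules at B3LYP-D3(BJ)/def2-SVP in the gas phase on the substituted carbon at carbon path.

One question remains: how do the two ring products compare? The reaction energy in electronic energy between the separate, relaxed molecules of the two sides at ωB97M-V/def2-TZVP//B3LYP-D3(BJ)/def2-SVP in the gas phase on the substituted carbon at oxygen path, -49.5 kcal/mol, is lower than that on the substituted carbon at carbon path, -46.1 kcal/mol.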